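I start with what is drawn. The reactant `c1cc([C@@H:2]2[CH:6]=[CH:7][CH:3]=[CH:8]2)ccn1` is a five-membered carbon ring with two double bonds and one saturated carbon, C2. C2 carries H2 and a pyridyl ring, joined through the carbon opposite the nitrogen. C6 and C8 are the neighbours of C2 in the ring. In the product `c1cc([C:2]2=[CH:6][CH:7]=[CH:3][CH2:8]2)ccn1` the hydrogen sits on C8.

I list the changes. H2-C2 breaks. H2-C8 forms. C2-C6 rises to a double bond, and C6-C7 drops to a single bond. C7-C3 rises to a double bond, and C3-C8 drops to a single bond. The pyridyl ring now stands on a doubly bonded carbon.

Now the expectation, made from the structures alone. The forecaster pictured a single pericyclic hydrogen shift with the hydrogen bridging the two carbons. It reasoned that the pyridyl ring is cut off from the diene in the reactant and would be conjugated with it in the product. The product should therefore be the more stable side. The forecaster thought that some of this stabilisation would already appear at the saddle point. It expected a barrier somewhat under that of the unsubstituted ring.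

I need a convention before any energy: unless something else is named, an energy here is an electronic energy at ωB97M-V/def2-TZVP on geometries from B3LYP-D3(BJ)/def2-SVP in the gas phase, and a barrier is counted from the reactant at its lowest located minimum. For the climb to the saddle point I get a 24.1 kcal/mol barrier in electronic energy above the reactant at its lowest located minimum at ωB97M-V/def2-TZVP//B3LYP-D3(BJ)/def2-SVP in the gas phase. The blind forecast of 24.0 kcal/mol for the barrier in electronic energy above the reactant at its lowest located minimum at ωB97M-V/def2-TZVP//B3LYP-D3(BJ)/def2-SVP in the gas phase lies 0.1 kcal/mol under the calculated value and counts as a hit. For the two sides the calculation finds a reaction energy in electronic energy between the separate, relaxed molecules of the two sides at ωB97M-V/def2-TZVP//B3LYP-D3(BJ)/def2-SVP in the gas phase that comes to -5.2 kcal/mol. On this energy difference, the blind forecast of -4.0 kcal/mol for the reaction energy in electronic energy between the separate, relaxed molecules of the two sides at ωB97M-V/def2-TZVP//B3LYP-D3(BJ)/def2-SVP in the gas phase lies 1.2 kcal/mol over the calculated value and counts as a hit.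

That was one number for the barrier. I change the kind of energy step by step. With vibrations at rest counted in, going from electronic energy to electronic energy with zero-point energy at B3LYP-D3(BJ)/def2-SVP in the gas phase lowers the barrier, counted from the reactant at its lowest located minimum, by 2.2 kcal/mol. Next, going from electronic energy to enthalpy at B3LYP-D3(BJ)/def2-SVP in the gas phase lowers the barrier, counted from the reactant at its lowest located minimum, by 2.4 kcal/mol. The free energy follows as a 22.1 kcal/mol barrier in free energy (harmonic, 1 atm) above the reactant at its lowest located minimum at ωB97M-V/def2-TZVP//B3LYP-D3(BJ)/def2-SVP in the gas phase.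

Soft vibrations can be handled differently. After Grimme, the entropy of each vibration lies between that of a harmonic oscillator and that of a free rotor, closer to the rotor the softer the vibration, while zero-point energy and enthalpy stay harmonic. Treated this way, the saddle point stands at a 22.0 kcal/mol barrier in free energy (low modes after Grimme, 1 atm) above the reactant at its lowest located minimum at ωB97M-V/def2-TZVP//B3LYP-D3(BJ)/def2-SVP in the gas phase. With the other standard state it is a 22.0 kcal/mol barrier in free energy (low modes after Grimme, 1 M) above the reactant at its lowest located minimum at ωB97M-V/def2-TZVP//B3LYP-D3(BJ)/def2-SVP in the gas phase.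

Now I keep the geometries and change the level: the barrier in electronic energy above the reactant at its lowest located minimum in the gas phase, always with the saddle point and the minima on both sides as optimised at B3LYP-D3(BJ)/def2-SVP, comes to 22.9 kcal/mol at B3LYP-D3(BJ)/def2-SVP, 24.7 kcal/mol at B3LYP/6-31G(d), 22.4 kcal/mol at M06-2X/def2-TZVP and 24.1 kcal/mol at ωB97M-V/def2-TZVP. Against the geometry's own level, going from B3LYP-D3(BJ)/def2-SVP to B3LYP/6-31G(d)//B3LYP-D3(BJ)/def2-SVP, in electronic energy in the gas phase, raises the barrier, counted from the reactant at its lowest located minimum, by 1.8 kcal/mol. Likewise, going from B3LYP-D3(BJ)/def2-SVP to M06-2X/def2-TZVP//B3LYP-D3(BJ)/def2-SVP, in electronic energy in the gas phase, moves the barrier, counted from the reactant at its lowest located minimum, by 0.5 kcal/mol, which counts as about the same.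

The medium comes at the end. For toluene, going from the gas phase to the SMD (solvation model based on density) continuum model of toluene at B3LYP-D3(BJ)/def2-SVP, in electronic energy, moves the barrier, counted from the reactant at its lowest located minimum, by 0.9 kcal/mol, which counts as about the same. For acetonitrile, going from the gas phase to the SMD (solvation model based on density) continuum model of acetonitrile at B3LYP-D3(BJ)/def2-SVP, in electronic energy, lowers the barrier, counted from the reactant at its lowest located minimum, by 1.8 kcal/mol.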